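Let us put the open chain on the board, `[H]/[N:2]=[C:5](\N)[C:8](=[O:7])[C:4](C)=[CH2:3]`, and read it as drawn. N2 is an imine nitrogen carrying one hydrogen, doubly bonded to C5, and C5 also bears an amino group. C5 is joined to the carbonyl carbon C8, whose oxygen is O7. C8 is joined to C4, which carries a methyl group and the terminal methylene C3. Next to it we draw the product, `C[C:4]1=[C:8]([O-:7])[C:5](N)=[NH+:2][CH2:3]1`. The chain N2, C5, C8, C4, C3 has become a ring of five atoms, N2 now carries a formal positive charge and O7 a formal negative one. The one new bond is C3-N2, which forms. In the drawing C4-C3 drops to a single bond, C8-C4 rises to a double bond, and C8-O7 drops to a single bond.

What would one say with only these two drawings in hand? The forecaster reasoned that a single new bond gives a single chemical event, so the path should run without a break. It thought that the shifting of the double bonds and the charge on O7 would go along continuously with the ring closure. On the height, the forecaster argued that the nitrogen lone pair would reach C3 from a poor angle while the enone would twist out of conjugation. The forecaster judged that a product with separated charges should lie above the neutral conjugated chain when no surroundings are there to help. From such a costly step it inferred that the saddle point would already carry the charge separation and would look like the ring, with a demanding climb to reach it.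

Now we walk the path, and we need our conventions on the board. For the energies, barriers are counted from the minimum at the reactant end of the path; unless something else is named they are given in electronic energy, in the gas phase, at B3LYP-D3(BJ)/def2-SVP. For the bonding, by bond order is meant the Wiberg bond order in the IAO basis, by charge the IAO charge.

We keep our eyes on the gap between the methylene carbon and the imine nitrogen. At the reactant end of the walk, 5% into the stretch of the path in which the bonds change, the electronic energy at B3LYP-D3(BJ)/def2-SVP in the gas phase stands at 14.4 kcal/mol above the minimum at the reactant end of the path; C3-N2 is 2.41 Å long (bond order 0.08).

Next we ask how high the top is. The calculation gives a barrier of 25.0 kcal/mol in electronic energy above the minimum at the reactant end of the path at B3LYP-D3(BJ)/def2-SVP in the gas phase. On the same geometries, the second method gives a barrier of 27.8 kcal/mol in electronic energy above the minimum at the reactant end of the path at ωB97M-V/def2-TZVP//B3LYP-D3(BJ)/def2-SVP in the gas phase. On the height of the climb: the blind forecast of 34.0 kcal/mol for the barrier in electronic energy above the minimum at the reactant end of the path at B3LYP-D3(BJ)/def2-SVP in the gas phase came out 9.0 kcal/mol too high.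

Where along the walk does that top stand? The calculation says that the transition state comes at 50% of the stretch of the path in which the bonds change. On the position of the saddle point: the blind forecast that the transition state would be late does not hold: judged by how far the bond changes have come, the transition state is central.

Then we look at the same pair of atoms at the product end, where the ring is drawn closed: 99% into the stretch of the path in which the bonds change, the electronic energy at B3LYP-D3(BJ)/def2-SVP in the gas phase stands at 7.6 kcal/mol above the minimum at the reactant end of the path; C3-N2 is 1.55 Å long (bond order 0.91).

What remains is the shape of the whole walk: the blind forecast that the path would run in one stage holds: the path has a single stage.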